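`[F:7][C:4][F:9].CC(C)(C)[C:6]#[C:5]c1ccccc1`

Notes to self on this addition, so I can rebuild it from the drawings alone. Groups first. The alkyne carries a tert-butyl group on C6 and a phenyl group on C5, and C6-C5 is the triple bond between them. Neither alkyne carbon bears a hydrogen: one end is attached to a quaternary carbon, the other to a ring carbon of the phenyl group. The second partner has three atoms, C4 between F7 and F9. C4 carries two bonds, both to fluorine, and nothing else, so as drawn it is a carbene, difluorocarbene.

Written out, the step is `[F:7][C:4][F:9].CC(C)(C)[C:6]#[C:5]c1ccccc1>>CC(C)(C)[C:6]1=[C:5](c2ccccc2)[C@@:4]1([F:7])[F:9]`.

Now count bonds across the arrow. C4 has two bonds on the left and four on the right, to F7, F9, C5 and C6. So C4-C5 forms and C4-C6 forms, in the same step, and both new bonds end on the one carbon. C6-C5 is a triple bond on the left and a double bond on the right. C5 and C6 each have two neighbours in the alkyne and three in the product. The product is a cyclopropene: a three-membered ring with the double bond inside it and both fluorines on the third ring carbon. Every atom of the two partners ends up in this one product, and no hydrogen changes place. None of the drawn structures has a formal charge on any atom.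

No structure was relaxed in a solvent: each number there rests on single points at the gas-phase geometries and is set against the gas phase; energies are electronic, at B3LYP-D3(BJ)/def2-SVP, the barrier counted from the complex of the two partners; 0.5 kcal/mol or less counts as about the same.

The calculation gives this addition a barrier of 4.4 kcal/mol in the gas phase.

The saddle point stands between the complex of the two partners and the cyclopropene.

For acetonitrile, the conductor-like model raises the barrier by 0.1 kcal/mol; SMD lowers it by 0.5 kcal/mol: both count as about the same as in the gas phase.

C4 keeps both fluorines in the product.

For toluene, the conductor-like model raises the barrier by 0.1 kcal/mol; SMD lowers it by 0.7 kcal/mol: the first counts as about the same as in the gas phase.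

The tert-butyl group stays on C6 and the phenyl group stays on C5 in the product.

In the conductor-like model the barrier comes out about the same in acetonitrile and in toluene: 0.0 kcal/mol apart.

Charges are IAO charges.

The labelled atoms are the carbene carbon C4, its two fluorines F7 and F9, and the alkyne carbons C5 and C6; C4-C5 and C4-C6 form, and C6-C5 is a triple bond in the alkyne and a double bond in the ring.

At the transition state the labelled atoms bear about as much charge, signs aside, as at the reactant end of the path.

Of every 100 steps computed alike whose labelled atoms bear about as much charge, signs aside, at the transition state, acetonitrile in the conductor-like model lowers the barrier in 46, leaves it about the same in 36 and raises it in 18: this step is one of the 36 with about the same barrier; in SMD acetonitrile leaves this step's barrier about the same.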